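`[CH:9]#[N+:7][NH-:6].C/[CH:2]=[CH:3]\C1OCCO1`

Which number is "the barrier" of this step, when several can be quoted for one saddle point?

Start with the ring of five atoms in which the bonds change, C9, N7, N6, C3 and C2, as they stand in `[CH:9]#[N+:7][NH-:6].C/[CH:2]=[CH:3]\C1OCCO1>>C[C@@H:2]1[CH:9]=[N:7][NH:6][C@@H:3]1C1OCCO1`. C9 carries one hydrogen and is triply bonded to N7, and N6, joined to N7, carries a hydrogen too. The other partner brings C2, which bears a methyl group, and C3, which bears the ring with two oxygens. The new bonds are C9-C2 and N6-C3, and C2-C3 drops to a single bond while C9-N7 drops to a double bond. The step drawn here, read from left to right, is a 1,3-dipolar cycloaddition of a nitrile imine to an alkene.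

Two questions stay open. Which kind of energy does a quoted barrier belong to? And from which point is it counted? Throughout this answer, unless the sentence names something else, read every energy as electronic energy at ωB97M-V/def2-TZVP on geometries from B3LYP-D3(BJ)/def2-SVP in the gas phase and every barrier as measured from the separated molecules.

Bare electronic energy is our starting line, and there the step has a barrier that comes to 7.7 kcal/mol above the separated molecules, in electronic energy at ωB97M-V/def2-TZVP//B3LYP-D3(BJ)/def2-SVP in the gas phase. Now take one kind of energy at a time. With zero-point energy included, the step has a barrier that comes to 8.9 kcal/mol above the separated molecules, in electronic energy with zero-point energy at ωB97M-V/def2-TZVP//B3LYP-D3(BJ)/def2-SVP in the gas phase. Enthalpy comes next, with a barrier that comes to 8.3 kcal/mol above the separated molecules, in enthalpy at ωB97M-V/def2-TZVP//B3LYP-D3(BJ)/def2-SVP in the gas phase. For free energy, the saddle point carries a barrier that comes to 21.1 kcal/mol above the separated molecules, in free energy (harmonic, 1 atm) at ωB97M-V/def2-TZVP//B3LYP-D3(BJ)/def2-SVP in the gas phase. Treating the low modes after Grimme leaves us with a barrier that comes to 21.1 kcal/mol above the separated molecules, in free energy (low modes after Grimme, 1 atm) at ωB97M-V/def2-TZVP//B3LYP-D3(BJ)/def2-SVP in the gas phase. For a dissolved species, the standard state is the fixed reference concentration at which its free energy is quoted. With the molar reference in place, the figure to quote is a barrier that comes to 19.2 kcal/mol above the separated molecules, in free energy (low modes after Grimme, 1 M) at ωB97M-V/def2-TZVP//B3LYP-D3(BJ)/def2-SVP in the gas phase.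

Now the second question: where does the count begin? Two partners offer two starting points, the separated molecules and the complex that they form. Every figure so far starts from the separated molecules. Starting from the complex, the calculation finds a barrier that comes to 14.8 kcal/mol above the complex of the two partners, in electronic energy at ωB97M-V/def2-TZVP//B3LYP-D3(BJ)/def2-SVP in the gas phase. Its free-energy counterpart is a barrier that comes to 16.1 kcal/mol above the complex of the two partners, in free energy (low modes after Grimme, 1 M) at ωB97M-V/def2-TZVP//B3LYP-D3(BJ)/def2-SVP in the gas phase. Counted from the complex of the two partners the barrier in electronic energy at B3LYP-D3(BJ)/def2-SVP in the gas phase is 10.1 kcal/mol higher than counted from the separated molecules. One caution: in a basis of this size each partner borrows the other's basis functions once the two are close, which lowers the complex and the transition state by a few kcal/mol against the separated molecules (basis-set superposition).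

Where does the step lead? The product is a closed ring of five atoms with its two new bonds in place. The step has a reaction energy of -63.5 kcal/mol between the minima at the two ends of the path, in electronic energy at ωB97M-V/def2-TZVP//B3LYP-D3(BJ)/def2-SVP in the gas phase. The path also has a reaction energy of -55.6 kcal/mol between the minima at the two ends of the path, in electronic energy at B3LYP-D3(BJ)/def2-SVP in the gas phase.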